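`[F:6]C([c:10]1[c:2]([cH:7]ccc1)-[c:1]1[c:5]2[cH:9]c(COc3ccc(cc3)[C@H](Cc3nnn[nH]3)C#CC)ccc2s[cH:8]1)(F)F`

For your question about swinging this phenyl ring round, start with the groups beside C2-C1, the bond that joins the phenyl ring to the thiophene ring of a benzothiophene: `[F:6]C([c:10]1[c:2]([cH:7]ccc1)-[c:1]1[c:5]2[cH:9]c(COc3ccc(cc3)[C@H](Cc3nnn[nH]3)C#CC)ccc2s[cH:8]1)(F)F`

Of the four atoms beside the axis, C7 bears a hydrogen, C10 bears a trifluoromethyl group, C8 bears a hydrogen and C5 belongs to a fused ring. The motion is the passage of two linked aromatic rings through a common plane. Far from that bond, an ether link on the benzene half of the benzothiophene leads to a phenyl ring carrying an alkyne and a tetrazole. Behind both geometries and energies stands the neural network potential OrbMol v2. At the transition state C10 faces C8 and C7 faces C5.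

The forecaster judged this the easier of the flat forms, because the trifluoromethyl group avoided the peri hydrogen H9 and the five-membered ring splayed its outer angles, carrying H8 away from the fluorines. It counted that relief as partial, since the group still had to press against H8 and the angles at C2 and C10 had to bend outward. It added the contact of H7 with H9 as a further cost, felt at the same moment, and allowed the gain in conjugation only a slight offset. From those reasons it settled on a moderate barrier, with the rings buckling and the trifluoromethyl group turning until a single fluorine straddled H8. For the minimum it reasoned that the ortho bulk and the peri hydrogen pushed the rings far from coplanar, while weak conjugation and fluorine-to-hydrogen contact held them short of perpendicular. It left the ether side chain as a spectator.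

Now follow the calculation along the path, starting with the shape. The twist of one ring against the other moves from about 85° through 6° in the transition structure to about 60°. The forecast of 67° for the twist at the start was about 18° too narrow. The potential mimics ωB97M-V with def2-TZVPD. Turn next to the atoms that meet on the way past. At the transition state, where C10 meets C8, F6···H8 is down to 2.05 Å. Where C7 passes C5, H7···H9 closes to 1.60 Å in the transition structure. The dihedral angle C10-C2-C1-C5 is 170° at the transition state. Then check the axis itself. C2-C1 passes from 1.49 Å through 1.50 Å at the saddle point to 1.48 Å. In the first minimum the angle C10-C2-C1 is 122°, at the transition state 127°, in the second minimum 124°. Last comes the energy. Values are gas-phase electronic energy, counted from the first minimum. The computation finds a barrier of 16.2 kcal/mol. A single starting conformer stands behind the barrier. On the barrier the forecaster named 10.5 kcal/mol, which is 5.7 kcal/mol too low. The end lies at 0.7 kcal/mol against the start, which counts as level. A second flat form, C10 beside C5, was left out.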